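The question: for the reaction below, follow the changing bonds along the path from the reactant end to the product end, and locate the transition state.

The answer starts at the reactant end, with the two molecules as drawn in `C1CC1[NH2+:6][BH3-:5].C[C:2](CC(F)(F)F)=[O:7]>>C1CC1[NH:6][BH2:5].C[C@H:2](CC(F)(F)F)[OH:7]`.

As drawn, from left to right, this step is a transfer of two hydrogens from an amine borane to a carbonyl group.

In `[BH3-:5][NH2+:6]C1CC1` the nitrogen N6 carries a three-membered carbon ring, the hydrogen H6 and a second hydrogen, and it is bonded to the boron B5. That boron carries H5 and two other hydrogens. N6 bears a formal plus charge and B5 a formal minus charge. In `C[C:2](=[O:7])CC(F)(F)F` the carbon C2 carries a methyl group and a trifluoroethyl group, and it is double-bonded to the oxygen O7.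

On the other side of the arrow stand two neutral molecules. In `[BH2:5][NH:6]C1CC1` N6 is still bonded to B5, and H6 and H5 are gone. In `C[C@@H:2]([OH:7])CC(F)(F)F` the former H5 sits on C2 and the former H6 sits on O7, which makes this molecule an alcohol.

Reading the two sides against each other, H6 passes from N6 to O7, and H5 passes from B5 to C2. So H6-O7 and H5-C2 form, H6-N6 and B5-H5 break, and C2-O7 drops to a single bond. The three-membered ring and the trifluoromethyl group are drawn alike on both sides.

Here the level is B3LYP-D3(BJ)/def2-SVP in the gas phase, energies are told in electronic energy and a barrier is measured from the complex of the two partners, save where something else is named. Also, the bond orders are of Wiberg's kind, in the IAO basis.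

The atoms to look at are H6 and H5: once 25% of the stretch of the path in which the bonds change lies behind, the electronic energy at B3LYP-D3(BJ)/def2-SVP in the gas phase has come to 9.4 kcal/mol above the complex of the two partners; H6-O7 measures 1.56 Å (bond order 0.14), H5-C2 measures 1.69 Å (0.17), H6-N6 measures 1.05 Å (0.74), B5-H5 measures 1.25 Å (0.77).

Where on the way does the transition state lie? The transition state is reached at 40% of the stretch of the path in which the bonds change. The climb to that saddle point comes out as a barrier of 12.1 kcal/mol above the complex of the two partners, in electronic energy at B3LYP-D3(BJ)/def2-SVP in the gas phase. Beside it stands a barrier of 16.5 kcal/mol above the complex of the two partners, in electronic energy at ωB97M-V/def2-TZVP//B3LYP-D3(BJ)/def2-SVP in the gas phase.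

How far have the four forming and breaking bonds come at that point? At the transition state the four forming and breaking bonds stand, on average, at 39% of their change in bond order; under 40% counts as early and over 60% as late, so it is early; the per cent of the stretch measures something else, the place on the way.

Do H6-O7 and H6-N6 change together or one after the other? Along the path H6-O7 and H6-N6 change together.

Which of the two breaking bonds, B5-H5 or H6-N6, has come further at the transition state? B5-H5 is further along than H6-N6 at the transition state.

The path has a single stage.

Past the transition state, look again at H6 and H5, now with O7 and C2 as their new neighbours. Once 75% of the stretch of the path in which the bonds change lies behind, the electronic energy at B3LYP-D3(BJ)/def2-SVP in the gas phase has come to 4.0 kcal/mol below the complex of the two partners; H6-O7 measures 0.98 Å (bond order 0.77), H5-C2 measures 1.12 Å (0.82), H6-N6 measures 1.79 Å (0.10), B5-H5 measures 1.71 Å (0.12).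

From the point at 75% of that stretch the energy has 9.7 kcal/mol yet to fall to the minimum at the product end of the path.

The step has a reaction energy that comes to -13.7 kcal/mol between the minima at the two ends of the path, in electronic energy at B3LYP-D3(BJ)/def2-SVP in the gas phase.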